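The question is how high the barrier of the step `N[C:4](N)=[NH:6].C[CH2:3][OH:8]>>C[CH2:3][NH:6][C:4](N)(N)[OH:8]` stands, how long its changing bonds are at the transition state and how far along the path that transition state lies.

The forecaster thought of an exchange across four centers on seeing the structures: N6 would attack C3 from the side opposite the leaving hydroxyl (a mistake, since such an exchange allows attack only from the same side), and O8 would bond to C4 in the same move. It reasoned that each half of this event should be costly. The forecaster argued that a hydroxyl would be a bad leaving group with nothing to protonate it. It judged that C4 would be a poor electrophile, since the two amino groups should donate into it. A ring of four atoms should also force the attack on C3 away from the ideal line and should distort the angles at all four atoms. With nothing to stabilize charge, the forecaster expected a barrier above those of ordinary substitutions. At C3 it pictured a fairly symmetric exchange of a nitrogen partner and an oxygen partner. C3-N6 and C3-O8 should both be stretched beyond their equilibrium lengths, in close balance with each other. The forecaster concluded that the transition state would be neither early nor late, since making and breaking at C3 should be balanced and the bond to C4 should be partway along.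

Now the calculation, starting from the structures as drawn. N6 carries one hydrogen and is double-bonded to C4, which also bears two amino groups. C3 is the methylene carbon of the ethyl group on O8. In this step C3-N6 and O8-C4 form, C3-O8 breaks and C4-N6 drops to a single bond, so the ethyl group passes from O8 to N6 and the hydroxyl ends up on C4. Partner A is `C[CH2:3][OH:8]`, which bears C3 and O8, and partner B is `[NH:6]=[C:4](N)N`, which bears C4 and N6. The path has a single stage.

The geometry of the ring comes next. On the nitrogen side of C3, the path closes with C3-N6 measuring 1.46 Å at the product end of the path, and the saddle point has C3-N6 measuring 2.32 Å at the transition state. The forecast of 2.05 Å for C3-N6 is 0.27 Å shorter than the calculated value. On the oxygen side of C3, the path opens with C3-O8 measuring 1.42 Å at the reactant end of the path, and the saddle point has C3-O8 measuring 2.02 Å at the transition state. The forecast of 2.00 Å for C3-O8 is 0.02 Å shorter than the calculated value and counts as a hit. The new link from oxygen to the central carbon of the other molecule shows O8-C4 measuring 1.61 Å, and the path closes with O8-C4 measuring 1.42 Å at the product end of the path.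

How far along the path does this structure lie? The charges are IAO charges and the bond orders are of Wiberg's kind, in the IAO basis, at B3LYP-D3(BJ)/def2-SVP. The saddle point has a bond order of 0.40 for C3-N6 at the transition state, a bond order of 0.63 for O8-C4 and a bond order of 0.41 for C3-O8. The drawn double bond of the other molecule shows a bond order of 1.24 for C4-N6. C3-N6 has made 39% of its change in bond order, and O8-C4 has made 67% of its change in bond order. C3-O8 has made 58% of its change in bond order. The three forming and breaking bonds have made 55% of their change in bond order on average. The blind forecast that the transition state would be central holds: the transition state is central.

What happens to the charge on the way there? Between the two molecules, partner A has given up 0.13 e of charge at the transition state, and partner B has taken up 0.13 e of charge at the transition state. For the nitrogen, the path opens with -0.55 e on N6 at the reactant end of the path, and the saddle point has -0.64 e on N6 at the transition state. For the oxygen, the path opens with -0.55 e on O8 at the reactant end of the path, and the saddle point has -0.52 e on O8 at the transition state. On the frontier orbitals, the gap from the HOMO of partner B to the LUMO of partner A at B3LYP-D3(BJ)/def2-SVP, 7.5 eV, is smaller than the gap from the HOMO of partner A to the LUMO of partner B at B3LYP-D3(BJ)/def2-SVP, 8.4 eV.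

The energy remains. The level is ωB97M-V/def2-TZVP//B3LYP-D3(BJ)/def2-SVP in the gas phase and the energies are given in electronic energy, unless something else is named; a barrier is counted from the complex of the two partners. The price of reshaping the two molecules comes first: the electronic distortion energy of partner A at B3LYP-D3(BJ)/def2-SVP in the gas phase, 57.6 kcal/mol, is larger than that of partner B, 31.0 kcal/mol. Against it stands an electronic interaction energy of -7.1 kcal/mol between the two distorted partners at the transition state at B3LYP-D3(BJ)/def2-SVP in the gas phase. The step as a whole has a -2.5 kcal/mol reaction energy in electronic energy between the minima at the two ends of the path at ωB97M-V/def2-TZVP//B3LYP-D3(BJ)/def2-SVP in the gas phase. Counted from the separated molecules, the calculation has an 81.6 kcal/mol barrier in electronic energy above the separated molecules at B3LYP-D3(BJ)/def2-SVP in the gas phase. Counted from the complex, the step costs a 93.5 kcal/mol barrier in electronic energy above the complex of the two partners at ωB97M-V/def2-TZVP//B3LYP-D3(BJ)/def2-SVP in the gas phase. The blind forecast of 58.0 kcal/mol for the barrier in electronic energy above the complex of the two partners at ωB97M-V/def2-TZVP//B3LYP-D3(BJ)/def2-SVP in the gas phase lies 35.5 kcal/mol under the calculated value.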